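The forecaster's first thought on seeing the structures was of the ends that have to meet in `C[C:1]#[N+:9][CH2-:8].C[C:4](C1CCC1)=[CH2:3]>>C[C:1]1=[N:9][CH2:8][CH2:3][C@@:4]1(C)C1CCC1`.

The step drawn here, read from left to right, is a 1,3-dipolar cycloaddition of a nitrile ylide to an alkene.

Partner A is `[CH2-:8][N+:9]#[C:1]C`, which bears C1, C8 and N9, and partner B is `[CH2:3]=[C:4](C)C1CCC1`, which bears C3 and C4. C1 carries a methyl group and is triple-bonded to N9, and N9 is joined to the methylene end C8, which bears the formal negative charge. C4 carries a methyl group and a cyclobutyl ring and is double-bonded to the methylene end C3. Two bonds form, C1-C4 and C8-C3, and C4-C3 drops to a single bond while C1-N9 drops to a double bond. The drawn product holds a five-membered ring with a carbon-nitrogen double bond inside it, and its quaternary stereocentre is C4.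

How high should the barrier be? The forecaster thought of partner A as a nitrile ylide, with a strongly nucleophilic end at C8 and an electrophilic end at C1, a polarity that is probably mistaken, since the more nucleophilic end of such an ylide is usually the nitrile carbon, C1. The forecaster reasoned that such a partner should be very reactive toward a simple alkene, with a small frontier gap and a low electronic barrier. The forecaster expected the cost in free energy to be dominated by bringing two molecules together and freezing their rotations and translations. The forecaster inferred its figure for the barrier from those two contributions.

How close should the reacting carbons be at the saddle point? The forecaster reasoned that C8, which it took for the nucleophilic end, should attack the open methylene C3, so that C8-C3 would be the closer contact. The forecaster expected C1-C4 to stay long. It reasoned that C1 would have to reach C4 past a methyl and a cyclobutyl group.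

Where on the path should the transition state lie? The forecaster concluded that it should be early. It argued that one bond would be lightly engaged and the other still distant from its final length, and it pictured a strongly exergonic ring formation behind this.

What height does the calculation give for this step? Unless something else is named, barriers are counted from the separated molecules and given in free energy (harmonic, 1 M), in the gas phase, at PBE0-D3(BJ)/def2-TZVP//B3LYP-D3(BJ)/def2-SVP. The saddle point carries a single imaginary frequency of 334i cm-1. Next comes the electronic cost of reaching that geometry. The 10.9 kcal/mol of electronic energy to distort partner A, the 6.1 kcal/mol of electronic energy to distort partner B and the electronic interaction energy of -11.9 kcal/mol between them add up to the barrier of 5.1 kcal/mol in electronic energy above the separated molecules at B3LYP-D3(BJ)/def2-SVP in the gas phase. In free energy the calculation arrives at a 17.0 kcal/mol barrier in free energy (harmonic, 1 M) above the separated molecules at PBE0-D3(BJ)/def2-TZVP//B3LYP-D3(BJ)/def2-SVP in the gas phase. The blind forecast of 16.0 kcal/mol for the barrier in free energy (harmonic, 1 M) above the separated molecules at PBE0-D3(BJ)/def2-TZVP//B3LYP-D3(BJ)/def2-SVP in the gas phase came out 1.0 kcal/mol too low, which counts as a hit. The whole step closes with a reaction energy that comes to -57.8 kcal/mol in free energy (harmonic, 1 M) between the separate, relaxed molecules of the two sides at PBE0-D3(BJ)/def2-TZVP//B3LYP-D3(BJ)/def2-SVP in the gas phase.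

How close do the reacting carbons stand? The optimised structure has C1-C4 measuring 2.42 Å at the transition state. The forecast of 2.70 Å for C1-C4 came out 0.28 Å too long. The other forming contact is C8-C3 measuring 2.50 Å. The forecast of 2.20 Å for C8-C3 came out 0.30 Å too short. For comparison, the finished ring has C1-C4 measuring 1.54 Å at the product end of the path and C8-C3 measuring 1.55 Å.

How do the two contacts share the motion across the saddle? C1-C4 makes up 33% of the stretching of the two forming bonds in the imaginary mode, and C8-C3 makes up 67% of the stretching of the two forming bonds in the imaginary mode.

What do the electrons say about these same bonds? By bond order is meant the Wiberg bond order in the IAO basis, by charge the IAO charge, at B3LYP-D3(BJ)/def2-SVP. The saddle point has C1-C4 with a bond order of 0.22 at the transition state and C8-C3 with a bond order of 0.24. C1-C4 has covered 23% of the way to its product bond order, and C8-C3 has covered 24% of the way to its product bond order. At the transition state, C8-C3 and C1-C4 are about equally far along, with a synchronicity of 0.97 at the transition state. The bonds of the two partners appear there as C4-C3 with a bond order of 1.66 at the transition state and C8-N9 with a bond order of 1.44.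

Does charge pass between the partners on the way up? Partner A has given up 0.10 e of charge at the transition state, and partner B has taken up 0.10 e of charge at the transition state.

Where, then, does this structure stand on the path? Along the path the bonds change in one stage. On average the two forming bonds stand at 23% of their change in bond order at the transition state. The blind forecast that the transition state would be early holds: this is an early transition state.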